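How high is the barrier to ring closure in this radical, and how far apart are the two carbons that bond at the saddle point? The reaction as drawn:

`N(c1[c:2]n(nc1)S(=O)(c1cc(C)c(cc1)C)=O)(C[CH:6]=[CH2:4])C(c1ncccc1)=O>>c1(ccc(S(=O)(=O)n2ncc3[c:2]2[CH2:4][CH:6]CN3C(=O)c2ncccc2)cc1C)C`

The reactant holds a five-membered ring with two adjacent nitrogens. The radical centre C2 is one of its carbons, bonded to the nitrogen that bears the sulfonyl group and to the carbon that bears the amide nitrogen. That amide nitrogen also carries the pyridine-bearing carbonyl group and the allyl group. The allyl group ends in the double bond C4-C6, with C4 as its terminal methylene carbon.

One bond forms, C4-C2, and none is drawn breaking. C4-C6 drops to a single bond, and C6 carries the radical in the product. The product holds a new six-membered ring, fused to the five-membered one.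

In kind, the step is an attack of an aryl radical on an allyl group that makes a six-membered ring.

How far apart are C4 and C2 in the transition state? The calculation gives a C4-C2 separation of 2.43 Å at the saddle, beside C4-C2 of length 1.49 Å at the product end. And what of the double bond? The structures have C4-C6 of length 1.32 Å in the path's first minimum, then a C4-C6 distance of 1.34 Å in the transition state and a C4-C6 distance of 1.49 Å at the path's end.

How large is the barrier? For the energies, counting starts at the minimum at the start of the path, in gas-phase electronic energy. The origin of geometries and energies is a neural network potential, OrbMol v2. This closure has a barrier that comes to 1.8 kcal/mol. One initial conformer lies behind the barrier.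

Where does the step finish? The computed answer is a reaction energy of -46.2 kcal/mol between the path's two minima. The potential stands in for ωB97M-V/def2-TZVPD.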